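`CS[C:6]1=[C:4](C)[C@@:9]2(C(F)(F)F)[C:7](=O)[O:10][C@@H:5]1[CH:11]=[CH:1]2`

The bonds that have to break are C9-C7 and C5-O10, and the reaction as drawn is `CS[C:6]1=[C:4](C)[C@@:9]2(C(F)(F)F)[C:7](=O)[O:10][C@@H:5]1[CH:11]=[CH:1]2>>O=[C:7]=[O:10].CS[c:6]1[cH:5][cH:11][cH:1][c:9](C(F)(F)F)[c:4]1C`. As drawn, from left to right, this step is a retro-Diels-Alder loss of carbon dioxide from the bicyclic adduct of a 2-pyrone and an alkyne. The reactant, `CS[C:6]1=[C:4](C)[C@:9]2(C(F)(F)F)[CH:1]=[CH:11][C@H:5]1[O:10][C:7]2=O`, is built on a six-membered carbocycle running C9, C4, C6, C5, C11, C1. C9 and C5 are its two bridgeheads, and three two-atom bridges link them. One bridge is the C4-C6 double bond, with C4 attached to C9 and C6 attached to C5. The second is the C1-C11 double bond, with C1 attached to C9 and C11 attached to C5. The third is the lactone bridge, in which the carbonyl carbon C7 is attached to C9 and the ring oxygen O10 is attached to C5. C9 bears the trifluoromethyl group and C5 bears a hydrogen. C4 carries a methyl group, C6 carries a methylsulfanyl group, and C1 and C11 carry one hydrogen each. With C9-C7 and C5-O10 broken, the lactone bridge leaves as carbon dioxide, `O=[C:7]=[O:10]`, in which O10-C7 rises to a double bond. The six carbons of the carbocycle are now a benzene ring, `CS[c:6]1[cH:5][cH:11][cH:1][c:9](C(F)(F)F)[c:4]1C`. C9-C1, C9-C4, C11-C5 and C5-C6 gain double-bond character, while C1-C11 and C4-C6 lose their drawn double bonds to the ring. C9 and C5 are now ring carbons with three bonds to neighbouring atoms. Measured from the reactant at its lowest located minimum, the two barriers share one level, B3LYP-D3(BJ)/def2-SVP in the gas phase, which also gave geometries and harmonic frequencies; in this class one molecule passes through the saddle point. Vibrations keep half a quantum each even at absolute zero: the zero-point energy; its change on the way to the saddle point goes into the barrier. This step's barrier goes from 16.3 kcal/mol in electronic energy to 14.4 kcal/mol with zero-point energy: by -1.9 kcal/mol. 356 of this class's steps give a median correction of -1.7 kcal/mol; their middle four fifths span -1.9 kcal/mol to -1.5 kcal/mol; the step told here lies at the lower end of that range. With only the electronic barrier of a further step in hand: take off 1.7 kcal/mol, keep 0.2 kcal/mol as margin; at least four of five counted steps lay inside. Here: 16.3 kcal/mol less 1.7 kcal/mol leaves 14.6 kcal/mol, against 14.4 kcal/mol computed: 0.2 kcal/mol apart, inside the margin.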